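The bonds to be made and broken stand in the labelled reaction `C/[C:3]([CH3:6])=[CH:1]/[CH:7]=[N:9]/c1cc(F)cc(F)c1>>C[C:3](=[CH2:6])/[CH:1]=[CH:7]\[NH:9]c1cc(F)cc(F)c1`: H6-N9 forms and H6-C6 breaks. The step drawn here, read from left to right, is a [1,5] sigmatropic shift of hydrogen from a methyl group, cis to the imine carbon and facing the lone pair of nitrogen, to the nitrogen of a 1-azadiene, giving a dienamine. The reactant `CC(C)=C/C=N/c1cc(F)cc(F)c1` is a neutral open-chain imine. Its nitrogen, N9, carries a phenyl ring with a fluorine on each of the two positions meta to that nitrogen, and this ring is drawn trans to C1 across C7-N9. C6 is the carbon of the methyl group on C3 that stands cis to C7, and H6 is one of its three hydrogens. A second methyl group stands on C3. The hydrogen H6 leaves one end of the five-atom chain C6, C3, C1, C7, N9 and arrives at the other end. The product `[CH2:6]=[C:3](C)/[CH:1]=[CH:7]\[NH:9]c1cc(F)cc(F)c1` is a neutral dienamine in which the former H6 stands on N9, making that nitrogen a secondary amine nitrogen bearing the fluorinated ring. C6 is now a terminal methylene carbon with two hydrogens. Along the chain, C6-C3 rises to a double bond, C3-C1 drops to a single bond, C1-C7 rises to a double bond, and C7-N9 drops to a single bond. Across the new double bond C1-C7, the product is drawn with C3 and N9 cis to each other. In this class one molecule becomes another; for both reaction energies the reactant side's energy is taken off the product side's: a difference between the reactant and the product, each at its lowest located minimum; energies, geometries and harmonic frequencies alike come from B3LYP-D3(BJ)/def2-SVP, gas phase. The correction of this step is +0.9 kcal/mol: its reaction energy is 1.2 kcal/mol in electronic energy and 2.1 kcal/mol with zero-point energy. The correction is a change in zero-point energy, the energy that every vibration keeps even at absolute zero: as many molecules leave as entered, and what changes is how stiff the vibrations are. Across all classes, over 14,077 computed steps in which one molecule becomes another (none larger than 26 non-hydrogen atoms), around a median of 0.0 kcal/mol, four in five of the corrections lie from -0.9 kcal/mol to +1.8 kcal/mol; where no class is known, nothing is added to the electronic reaction energy; keep a margin of 1.8 kcal/mol. Counting this class alone, 71 steps give a median correction of +0.9 kcal/mol, four in five between +0.8 kcal/mol and +1.2 kcal/mol; this step's own correction lies inside that range. Knowing the class sharpens the estimate: add 0.9 kcal/mol to the electronic reaction energy of a further step to reach the one with zero-point energy, margin 0.3 kcal/mol, that range's farthest reach from its median; it is the correction's spread that the margin measures: how accurate the reaction energy is at this level is another matter. Here the rule by the count of molecules leaves 1.2 kcal/mol as it stands, and the calculation gives 2.1 kcal/mol: a gap of 0.9 kcal/mol, inside that rule's margin of 1.8 kcal/mol. The class's rule on this step: 1.2 kcal/mol plus 0.9 kcal/mol gives 2.1 kcal/mol, which is the computed value to the tenth; the nearer estimate is the class's.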